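Let us begin with what stands on the board: `C/[N:5]=[C:9](\C1CC1)[N-:1][N+:6]#[C:7]C1CC1>>C[n:5]1[c:9](C2CC2)[n:1][n:6][c:7]1C1CC1`.

Reading the left side atom by atom, N5 carries a methyl group and is drawn doubly bonded to C9. C9 carries a cyclopropyl group and is also bonded to N1, which has a formal negative charge. N1 is bonded to N6, which has a formal positive charge, and N6 is drawn triply bonded to C7. C7 carries the other cyclopropyl group. So the open chain runs N5, C9, N1, N6, C7, and its two ends are the atoms we need to watch.

The step drawn here, read from left to right, is a ring closure of an N-imidoyl nitrile imine to a 4H-1,2,4-triazole.

The new bond is C7-N5. N1-C9 gains double-bond character, N6-C7 drops from a triple to a double bond and C9-N5 drops to a single bond. The product holds a five-membered ring. On the right side the methyl group stays on N5, and the two cyclopropyl groups stay on C7 and C9, the ring carbons on either side of N5.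

So three questions go up on the board. How high is the saddle point on the way to this ring? How does that number move when we keep the structures and change the level of theory? And where does the step end?

To put numbers on these, we fix a convention: energies are given in electronic energy at ωB97M-V/def2-TZVP//B3LYP-D3(BJ)/def2-SVP in the gas phase and a barrier is counted from the reactant at its lowest located minimum, unless something else is named. For this closure, the calculation arrives at a barrier of 2.4 kcal/mol in electronic energy above the reactant at its lowest located minimum at ωB97M-V/def2-TZVP//B3LYP-D3(BJ)/def2-SVP in the gas phase.

Now we hold the structures still and change the level alone. One set of structures, the saddle point and the minima on both sides as optimised at B3LYP-D3(BJ)/def2-SVP, gives a barrier in electronic energy above the reactant at its lowest located minimum in the gas phase of 4.0 kcal/mol at B3LYP-D3(BJ)/def2-SVP, 3.1 kcal/mol at B3LYP-D3(BJ)/6-31G(d), 4.0 kcal/mol at M06-2X/6-31G(d), 3.8 kcal/mol at ωB97X-D/def2-SVP and 2.4 kcal/mol at ωB97M-V/def2-TZVP.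

We can go through the shifts against the geometry's own level one at a time. In the comparison with the same functional on another basis set, in electronic energy in the gas phase, the change from B3LYP-D3(BJ)/def2-SVP to B3LYP-D3(BJ)/6-31G(d)//B3LYP-D3(BJ)/def2-SVP moves the barrier, counted from the reactant at its lowest located minimum, by 0.9 kcal/mol: the two values count as about the same. Moving on to the next comparison on the board, in electronic energy in the gas phase, the change from B3LYP-D3(BJ)/def2-SVP to M06-2X/6-31G(d)//B3LYP-D3(BJ)/def2-SVP moves the barrier, counted from the reactant at its lowest located minimum, by 0.0 kcal/mol: the two values count as about the same. For the third comparison, in electronic energy in the gas phase, the change from B3LYP-D3(BJ)/def2-SVP to ωB97X-D/def2-SVP//B3LYP-D3(BJ)/def2-SVP moves the barrier, counted from the reactant at its lowest located minimum, by 0.2 kcal/mol: the two values count as about the same.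

That leaves the other end of the path, where the ring stands closed. The step has a reaction energy of -56.0 kcal/mol in electronic energy between the minima at the two ends of the path at B3LYP-D3(BJ)/def2-SVP in the gas phase. The closure has a reaction energy of -63.6 kcal/mol in electronic energy between the minima at the two ends of the path at ωB97M-V/def2-TZVP//B3LYP-D3(BJ)/def2-SVP in the gas phase.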